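Student: Which atoms of these two molecules join up in this step, and what does each one carry?

Tutor: Start with the groups on the reacting atoms, as drawn: `CC(C)O[C:1](=[O:6])[CH:3]=[C:8]=[O:2].C=C[CH:9]=[O:4]>>C=C[C@@H:9]1[O:6][C:1](OC(C)C)=[CH:3][C:8](=[O:2])[O:4]1`. The step drawn here, read from left to right, is a [4+2] cycloaddition of an alpha-oxoketene with a carbonyl compound to a 1,3-dioxin-4-one. In `CC(C)O[C:1](=[O:6])[CH:3]=[C:8]=[O:2]`, C1 is the carbonyl carbon of an isopropyl ester, with O6 as its carbonyl oxygen, and it is bonded to C3, a carbon with one hydrogen. C3 is double-bonded to C8, the ketene carbon, and C8 carries O2. In `C=C[CH:9]=[O:4]`, an aldehyde, C9 carries O4, one hydrogen and a vinyl group. The product `C=C[C@H:9]1[O:4][C:8](=[O:2])[CH:3]=[C:1](OC(C)C)[O:6]1` is one molecule holding a six-membered ring. Two bonds form: O6-C9 and C8-O4. No link between two atoms is lost, but others change their drawn order. C9-O4 drops to a single bond, as do O6-C1 and C3-C8, and C1-C3 rises to a double bond. C9 now carries O4, O6, its hydrogen and the vinyl group, and the product is drawn with one defined configuration at that carbon. C1 now has two singly bonded oxygens, O6 and the oxygen of the isopropoxy group.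

Electronic energies in the gas phase are used throughout; reaction energies are differences between the separate, relaxed molecules of the two sides; the geometries come from B3LYP-D3(BJ)/def2-SVP and stay the same at both levels. From B3LYP-D3(BJ)/def2-SVP to B3LYP-D3(BJ)/def2-TZVP this step's reaction energy goes from -14.9 kcal/mol to -8.0 kcal/mol: the reaction energy shifts by +6.9 kcal/mol. Among the 473 steps counted for this class, shifts run from +6.4 kcal/mol to +9.2 kcal/mol in eight cases of ten, with a median of +7.6 kcal/mol; this step, one of those counted, lies inside that span. For a further step in this class, the reaction energy at B3LYP-D3(BJ)/def2-TZVP is estimated as the one at B3LYP-D3(BJ)/def2-SVP plus 7.6 kcal/mol, give or take 1.6 kcal/mol (how far the span above reaches from its median); such a margin covers the move from one level to the other and says nothing of the error left at the second. On this step: -14.9 kcal/mol plus 7.6 kcal/mol gives -7.3 kcal/mol; the value computed at B3LYP-D3(BJ)/def2-TZVP is -8.0 kcal/mol, 0.7 kcal/mol away, inside the margin. B3LYP-D3(BJ)/def2-TZVP puts this step's reaction energy too high: on the same geometries ωB97M-V/def2-TZVP gives -14.1 kcal/mol.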